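`[CH2:2]=[N+:1]=[N-:5].C/[CH:7]=[CH:4]/CO>>C[C@H:7]1[N:5]=[N:1][CH2:2][C@@H:4]1CO`

`[CH2:2]=[N+:1]=[N-:5].C/[CH:4]=[CH:7]/C>>C[C@H:4]1[CH2:2][N:1]=[N:5][C@@H:7]1C`

Each of the two reactions drawn here, read from left to right, is a 1,3-dipolar cycloaddition of a diazo compound to an alkene.

One group is swapped between the two drawings: on C4 the hydroxymethyl member carries a hydroxymethyl group, and the methyl member carries a methyl group. The rest of the drawing is shared. The diazo compound in both is diazomethane, a three-atom chain of C2, N1 and N5 with a formal plus charge on N1 and a formal minus charge on N5. Its partner is an alkene with a double bond between C4 and C7, and C7 bears a methyl group in both members. Two bonds form: C2-C4 and N5-C7. C2-N1 drops to a single bond, and C4-C7 drops to a single bond. No bond breaks outright. The swapped group sits directly on C4, an atom that gains a bond. Each product is a five-membered ring of C2, N1, N5, C7 and C4, with a double bond between N1 and N5.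

The barriers are told in electronic energy, all of them at B3LYP-D3(BJ)/def2-SVP; a barrier means, for both members, the height above the separated molecules; gaps of 1.0 kcal/mol or less are left uncalled; both media are asked on one set of geometries, optimised in the gas phase.

The hydroxymethyl member's barrier stands at 14.1 kcal/mol and the methyl member's at 15.4 kcal/mol in the gas phase: the two lie 1.3 kcal/mol apart, and the hydroxymethyl member has the lower barrier.

In a conductor-like polarizable continuum model of acetonitrile the calculation gives 15.7 kcal/mol for the hydroxymethyl member and 16.2 kcal/mol for the methyl member: 0.5 kcal/mol apart, and so too close to call.

Going from the gas phase to the conductor-like model of acetonitrile, the barrier of the hydroxymethyl member moves by +1.6 kcal/mol, that of the methyl member by +0.8 kcal/mol; the gap between the two, counted as the methyl member's barrier less the hydroxymethyl member's, changes from +1.3 kcal/mol to +0.5 kcal/mol, by 0.8 kcal/mol.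

Over 120 counted pairs, made of 137 reactions of this class, the same change of medium moves a barrier by 0.8 kcal/mol in the median and a pair's gap by 0.5 kcal/mol, sizes without sign; eight of ten gaps move by 1.1 kcal/mol or less; 100 of the pairs have a gap that is called in the gas phase: in the conductor-like model of acetonitrile the order is kept in 95 of these, turned round in none and too close to call in 5; this pair is one of those counted.

Where a further pair of the class comes in, the gap in the gas phase stands for the gap in the conductor-like model of acetonitrile, give or take 1.1 kcal/mol in eight cases of ten; a barrier by itself moves by 0.8 kcal/mol in the median, more than a gap (0.5 kcal/mol) but less than twice as far; what is counted is how the change of medium carries through a pair, not the error of the continuum model.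

For this pair the gap's move is 0.8 kcal/mol: within the 1.1 kcal/mol of eight in ten; the order of the two is called in the gas phase and too close to call in the conductor-like model of acetonitrile.

How often such an estimate holds was counted on some computed cases of the class; for further cases it may hold less often.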